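The reacting atoms of this pair are easily told apart by what they carry. The diene `CO/[CH:7]=[CH:2]/[CH:3]=[CH:9]/C` has a methoxy group on C7 at one end of its four-carbon chain and a methyl group on C9 at the other, with only hydrogen on the inner carbons C2 and C3. The alkyne `C[C:8]#[C:4]C#N` is just as unsymmetrical: C8 bears a methyl group and C4 bears a cyano group. Each partner therefore offers two unlike ends, and two ways of joining them exist.

On path 1, C9-C8 forms and C7-C4 forms, giving `CO[C@H:7]1[CH:2]=[CH:3][C@@H:9](C)[C:8](C)=[C:4]1C#N`. Here the methoxy-bearing ring carbon stands next to the cyano-bearing carbon, and the two methyl-bearing carbons stand next to each other. On path 2, C9-C4 forms and C7-C8 forms, giving `CO[C@@H:7]1[CH:2]=[CH:3][C@H:9](C)[C:4](C#N)=[C:8]1C`. In this product the cyano-bearing carbon has the methyl-bearing C9 as its neighbour, and the methoxy-bearing C7 sits beside the methyl-bearing C8.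

The two paths make bonds of the same kind, each joining a diene end to an alkyne carbon, and they differ only in which end meets which carbon. Either way a six-membered ring results. C3-C2 rises to a double bond, while C9-C3 and C2-C7 drop to single bonds. The cyano group stays outside the ring on both paths, and in both products the ring double bond between C4 and C8 carries the cyano and methyl groups. As drawn, C7 and C9 become stereocentres in each product.

The forecaster pictured the diene as electron-rich and the alkyne as electron-poor. The forecaster assumed that the diene's highest occupied orbital and the alkyne's lowest unoccupied one would govern the cycloaddition. The forecaster reasoned that the methoxy group would push density onto the far terminus C9, and that C7 would keep a smaller coefficient. The forecaster reasoned that the cyano group would leave a large coefficient of the empty orbital on C8 and a small one on C4. The forecaster judged that the best orbital match would pair C9 with C8 and C7 with C4. The forecaster thought that path 2 would pair the large coefficient on C9 with the small one on C4, a poorer overlap. The forecaster expected that path 1 would have the lower barrier.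

The setting, unless another is named: electronic energy, ωB97M-V/def2-TZVP//B3LYP-D3(BJ)/def2-SVP, the gas phase, with a barrier measured from the separated molecules. The blind forecast that path 1 would have the lower barrier does not hold: the barrier in electronic energy above the separated molecules at ωB97M-V/def2-TZVP//B3LYP-D3(BJ)/def2-SVP in the gas phase on path 1, 21.9 kcal/mol, and that on path 2, 21.9 kcal/mol, are about the same.

The barrier in electronic energy above the separated molecules at ωB97M-V/def2-TZVP//B3LYP-D3(BJ)/def2-SVP in the gas phase of path 2 and that of path 1 lie 0.0 kcal/mol apart, which counts as about the same. Path 1 and path 2 lie too close to name a winner.

The comparison now moves to the two transition states themselves, in each of which the reacting atoms form a ring of six atoms. The bond orders are of Wiberg's kind, in the IAO basis and the charges are IAO charges, at B3LYP-D3(BJ)/def2-SVP. As for the place of these saddle points along the path, the transition state is early in both paths. How far have the two forming bonds come? The mean share of their change in bond order that the two forming bonds have made at the transition state of path 1, 28%, and that at the transition state of path 2, 30%, are about the same.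

The balance between the two forming bonds on each path is a separate question. The synchronicity at the transition state of path 2, 0.89, is larger than that at the transition state of path 1, 0.67. Within path 1, C9-C8 is further along than C7-C4 at the transition state of path 1.

The charges on the diene ends can be set side by side as well. The charge on C9 at the transition state of path 1, -0.12 e, is more negative than that at the transition state of path 2, -0.09 e. At the methoxy-bearing end, the charge on C7 at the transition state of path 2, 0.08 e, is more negative than that at the transition state of path 1, 0.12 e. The alkyne carbons of path 1 show C4 with a charge of -0.15 e at the transition state of path 1 and C8 with a charge of 0.02 e. Those of path 2 show C4 with a charge of -0.13 e at the transition state of path 2 and C8 with a charge of 0.00 e.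

The two ring products are a separate matter from the saddle points. The reaction energy in electronic energy between the separate, relaxed molecules of the two sides at ωB97M-V/def2-TZVP//B3LYP-D3(BJ)/def2-SVP in the gas phase on path 2, -58.4 kcal/mol, is lower than that on path 1, -57.3 kcal/mol. The geometry optimisation carries energies of its own. The barrier in electronic energy above the separated molecules at B3LYP-D3(BJ)/def2-SVP in the gas phase on path 1, 15.4 kcal/mol, and that on path 2, 15.8 kcal/mol, are about the same.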